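In `C/[N+:9]([CH2-:1])=[CH:4]/C#N.N#CC[CH:8]=[CH2:6]>>C[N:9]1[CH2:1][CH2:6][C@@H:8](CC#N)[C@@H:4]1C#N` the bonds to be made are C4-C8 and C1-C6. Each joins a carbon of one reactant to a carbon of the other, and none of the bonds drawn in the reactants breaks. As drawn, from left to right, this step is a 1,3-dipolar cycloaddition of an azomethine ylide to an alkene.

The azomethine ylide is `C/[N+:9]([CH2-:1])=[CH:4]/C#N`. Its three-atom unit runs C1, N9, C4. C1 is a methylene end with the formal negative charge, N9 holds the formal positive charge, and the double bond drawn at N9 goes to C4. N9 also carries a methyl group. C4 carries one hydrogen and a cyano group, attached directly, whereas the only substituents on C1 are its two hydrogens.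

The alkene is `N#CC[CH:8]=[CH2:6]`. C6 is its terminal methylene, with two hydrogens and no other substituent. C8 carries one hydrogen and a cyanomethyl group, whose cyano group stands one carbon away from C8. The labels fix the pairing of the ends. C4, the ylide carbon with the cyano group, is joined to C8, the alkene carbon with the cyanomethyl group. C1 is joined to C6, which links the two methylene carbons.

C8-C6 drops to a single bond. C1-N9 is drawn as a single bond on both sides of the arrow, and the formal charges on C1 and N9 are absent from the product, where N9 is a neutral amine nitrogen with three single bonds.

The product is `C[N:9]1[CH2:1][CH2:6][C@@H:8](CC#N)[C@@H:4]1C#N`, a saturated five-membered ring with one nitrogen. Going round it from N9, one passes C1, C6, C8 and C4 and returns to N9. The methyl group remains on N9, the cyano group on C4 and the cyanomethyl group on C8. C4 and C8 are neighbouring stereocentres as drawn, each with one hydrogen, and C1 and C6 are ring methylenes. The step is followed here through an endo transition state.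

At B3LYP-D3(BJ)/def2-SVP in the gas phase: electronic energies, counted from the complex of the two partners; a bond's progress is the share made of its change in Wiberg bond order between the path's two ends. The barrier comes to 8.0 kcal/mol, the reaction energy to -47.4 kcal/mol. At the saddle point C4-C8 measures 2.52 Å (bond order 0.24) and C1-C6 measures 2.25 Å (bond order 0.35). At the saddle point the two forming bonds have come 30% of their way on the mean; its class, 258 steps computed alike, has a median of 27%, with eight of ten from 20% to 30%: this step lies at the upper edge of that span, within a point of its end. These steps split at their median reaction energy, -43.0 kcal/mol: the more downhill half has its saddle points at a median of 26%, the other half at 27%: within a point of each other: in this class the two halves do not part; this step is of the more downhill half. Three classes, computed alike and ordered by their median reaction energies, each with that median and, behind it, the median of how far the bonds have come at its saddle points: this step's class, 258 steps: -43.0 kcal/mol, 27%; a transfer of two hydrogens from formic acid to a carbonyl group, drawn as one step, 66 steps: -17.7 kcal/mol, 42%; a four-electron ring opening of a 1-azetine, 284 steps: -6.2 kcal/mol, 46%. In this step's class the bonds have come within 7 points of the class's median in eight of ten or more of the steps: so much to allow for on a next step of the class. For steps of this kind the more reliable ωB97M-V/def2-TZVP puts the reaction energy about 9 kcal/mol lower than B3LYP-D3(BJ)/def2-SVP does, which would make it about -56 kcal/mol for this step. At ωB97M-V/def2-TZVP the median reaction energy for this step's class would be about -52 kcal/mol in place of -43.0 kcal/mol.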